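`C=[C:4](C)[C:2](C)(O)[C:6](N)=[O:8]`

Note to self, on this one step. Read the reactant as drawn: C2 carries four groups, a methyl, a hydroxyl, the alkene carbon C4 and the carbonyl carbon C6. C6 is the carbon of a primary amide, with an amino group and a double bond to O8. C4 is the internal carbon of a terminal alkene and bears a methyl group and the methylene end.

The reaction as drawn: `C=[C:4](C)[C:2](C)(O)[C:6](N)=[O:8]>>C=[C:4](C)[O:8]/[C:6](N)=[C:2](\C)O`.

What is called its class here: steps of two public data sets, computed anew, whose bonds form, break and change in order between the same elements and in the same pattern as this one's.

One neutral molecule goes in and one neutral molecule comes out, and the two are isomers: same atoms, new connections. No formal charge appears on either side, and every bond to hydrogen is the same in both structures. What happens is a shift of the alkenyl group from carbon to oxygen, with C4 moving from C2 onto the amide oxygen O8. Four bonds are involved. C2-C4 breaks. C4-O8 forms. C6-O8 drops to a single bond. C6-C2 rises to a double bond. So one bond forms, one breaks and two change order. At the saddle point the reacting atoms C2, C4, O8 and C6 form a ring of four atoms. The double bond from C4 to the methylene end stays as drawn, and so does the methyl on C4. New in the product is a carbon-carbon double bond between C2 and C6, with methyl and hydroxyl on C2, which makes that end an enol as drawn, and amino and O8 on C6, while O8 is now an ether oxygen leading to the alkene carbon C4.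

Barriers from the minimum at the reactant end of the path, in electronic energy, in the gas phase, on geometries optimised at B3LYP-D3(BJ)/def2-SVP. Between B3LYP/def2-SVP and B3LYP-D3(BJ)/def2-SVP this step's barrier moves by +0.8 kcal/mol: from 83.4 kcal/mol to 84.2 kcal/mol. Eight of ten of the 241 steps of its class computed alike show a move between -0.4 kcal/mol and +0.7 kcal/mol, with a median of +0.3 kcal/mol: this step lies over the upper end of that span. A small median move, +0.3 kcal/mol: what counts on a next step of this class computed alike is the allowance, 0.7 kcal/mol around the barrier at B3LYP/def2-SVP with the median added: it held in eight of ten or more of these steps. This step's own sum, 83.7 kcal/mol, misses its barrier at B3LYP-D3(BJ)/def2-SVP by 0.5 kcal/mol: within the allowance; that allowance is the span's longer side: a step can lie beyond the nearer end of the span and within the allowance; without the median added the miss is 0.8 kcal/mol; this step is one of the 241 steps counted.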